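The reaction as drawn is `c1(ccc(cc1)-[c:9]1[n:2][n:5][c:1]([n:8][n:11]1)C)C(=O)N[C@@H]([C@H](O)C(F)F)C(=O)O.[C@H]12[CH:3]=[CH:7][C@@H](C2)CC1>>C[C@:1]12[C@@H:3]3[C@@H]4C[C@H]([C@@H:7]3[C@:9]([N:2]=[N:5]2)(c2ccc(cc2)C(=O)N[C@@H]([C@@H](C(F)F)O)C(O)=O)[N:11]=[N:8]1)CC4`.

The forecaster thought that the electron-poor tetrazine ring of the substrate would act through its two ring carbons, C1 and C9, and that the double bond of the norbornene would be the electron-rich partner. The forecaster was shown the structures, the changing bonds, the method and what was asked, but no number. It reasoned that both new bonds would form in one concerted step. The forecaster reasoned that the ring should have a low-lying acceptor orbital with large lobes on C1 and C9, so the step should be easy. It reasoned that the step should be less easy than with the most activated tetrazines, because the methyl group should donate slightly and the aryl ring should withdraw only weakly through its para amide group. The forecaster assumed that a barrier counted from the partners in contact would include the loss of their attractive contacts. It expected a further cost from the puckering of the tetrazine ring. The forecaster concluded with one value for the barrier.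

For the transition state, the forecaster reasoned that the two ends of the substrate were inequivalent, and it expected mild unevenness between the two forming bonds. It thought that the methyl-bearing C1 would be more open and would give up no conjugation on pyramidalizing. It reasoned that bonding at C1 would leave developing charge and spin at C9, where the aryl ring could stabilize them. The forecaster expected C9 to stay flatter to retain its conjugation with the aryl ring. The forecaster concluded that C1-C3 would be the shorter bond and that C9-C7 would be the longer one. The forecaster guessed a length for each.

This is a cycloaddition of an alkene to a tetrazine, as far as the bicycle that still holds nitrogen. C9 carries the aryl ring and C1 carries the methyl group, and the new bonds C9-C7 and C1-C3 join these ring carbons to the two alkene carbons of the norbornene. In the product as drawn, N8-N11 and N2-N5 are double bonds, C7-C3 is a single bond, and C1 and C9 are each bonded to four neighbours.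

Both geometries and energies come from a neural network potential, OrbMol v2. The potential was fitted to ωB97M-V/def2-TZVPD. Energies and geometries both carry a correction from a small network taught on similar steps at the potential's target DFT level. Barriers count from the two partners' complex, as gas-phase electronic energy. The calculation gives a barrier of 14.9 kcal/mol. The blind guess of 14.0 kcal/mol for the barrier proved 0.9 kcal/mol too low. The step as a whole comes with a -22.1 kcal/mol reaction energy, between the path's two minima. The barrier counts from one arrangement and conformer of the partners, and a lower one is not ruled out.

Next comes the structure of the saddle point. GFN2-xTB provided the Wiberg bond orders and the charges. Around C9 the computed structure has an N11-C9 bond order of 1.26 in the transition structure and a C9-N2 bond order of 1.22. Around C1 stand a C1-N8 bond order of 1.25 and a C1-N5 bond order of 1.22. The two nitrogen pairs have an N8-N11 bond order of 1.51 and an N2-N5 bond order of 1.56. The alkene carbons and their new partners show a C7-C3 bond order of 1.52, a C9-C7 bond order of 0.26 and a C1-C3 bond order of 0.30.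

The finished bonds in the product serve as the reference, with C9-C7 at 1.56 Å at the end of the path and a C1-C3 distance of 1.55 Å at the end of the path. One of the forming bonds shows C9-C7 at 2.20 Å in the transition state. The guess of 2.28 Å for C9-C7 was 0.08 Å too long. The other shows C1-C3 measuring 2.14 Å at the saddle. The forecast of 2.19 Å for C1-C3 ended up 0.05 Å too long.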